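Start with what hangs on the reacting atoms. In `C[C:9]#[N+:8][O-:5]` the carbon C9 carries a methyl group and is joined through N8, drawn with a positive charge, to O5, drawn with a negative one. In `CO/[CH:2]=[CH:7]/C#N` C2 bears a methoxy group and C7 a cyano group, on opposite sides of the double bond. In the product `CO[C@H:2]1[C:9](C)=[N:8][O:5][C@@H:7]1C#N` C9-C2 and O5-C7 are new bonds, and a five-membered ring results. C2-C7 drops to a single bond, and C9-N8 from a triple to a double bond.

The forecaster reasoned that two pi bonds are traded for two sigma bonds in one transition state. It thought that this trade should release a lot of energy, and that the lost conjugation between methoxy and cyano group would trim the release a little. For the barrier, the forecaster pictured an early transition state that would respond weakly to substituents. It expected the methyl group on C9 and the alkene's own conjugation to add a small cost.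

Now the numbers need a convention: energies are given in electronic energy at ωB97M-V/def2-TZVP//B3LYP-D3(BJ)/def2-SVP in the gas phase, unless something else is named, and a barrier is counted from the separated molecules. For this saddle point the calculation finds a barrier of 19.5 kcal/mol in electronic energy above the separated molecules at ωB97M-V/def2-TZVP//B3LYP-D3(BJ)/def2-SVP in the gas phase. On the height of the climb, the blind forecast of 13.0 kcal/mol for the barrier in electronic energy above the separated molecules at ωB97M-V/def2-TZVP//B3LYP-D3(BJ)/def2-SVP in the gas phase came out 6.5 kcal/mol too low. The blind forecast of -44.0 kcal/mol for the reaction energy in electronic energy between the separate, relaxed molecules of the two sides at ωB97M-V/def2-TZVP//B3LYP-D3(BJ)/def2-SVP in the gas phase came out 7.7 kcal/mol too low.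

That one saddle point can be quoted in other kinds of energy. For the zero-point term, going from electronic energy to electronic energy with zero-point energy at B3LYP-D3(BJ)/def2-SVP in the gas phase moves the barrier, counted from the separated molecules, by 0.6 kcal/mol, which counts as about the same. With thermal terms, going from electronic energy to enthalpy at B3LYP-D3(BJ)/def2-SVP in the gas phase moves the barrier, counted from the separated molecules, by 0.0 kcal/mol, which counts as about the same. The free energy is another matter: the same saddle point has a barrier of 31.7 kcal/mol in free energy (harmonic, 1 atm) above the separated molecules at ωB97M-V/def2-TZVP//B3LYP-D3(BJ)/def2-SVP in the gas phase. Treating the low modes after Grimme leads to a barrier of 32.1 kcal/mol in free energy (low modes after Grimme, 1 atm) above the separated molecules at ωB97M-V/def2-TZVP//B3LYP-D3(BJ)/def2-SVP in the gas phase. The standard state of a free energy for dissolved species sets every species at a concentration of one mole per litre, where the gas convention sets a pressure of one atmosphere. Quoted for that state, the computed value is a barrier of 29.8 kcal/mol in free energy (harmonic, 1 M) above the separated molecules at ωB97M-V/def2-TZVP//B3LYP-D3(BJ)/def2-SVP in the gas phase.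

Last comes the method, with the geometries kept as they are: on the geometries optimised at B3LYP-D3(BJ)/def2-SVP, the saddle point's and those of the minima on both sides, the barrier in electronic energy above the separated molecules in the gas phase comes to 14.4 kcal/mol at B3LYP-D3(BJ)/def2-SVP, 18.4 kcal/mol at M06-2X/6-31G(d), 14.3 kcal/mol at PBE0-D3(BJ)/def2-SVP, 19.7 kcal/mol at ωB97X-D/6-311+G(d,p) and 19.5 kcal/mol at ωB97M-V/def2-TZVP.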